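`O=C[C@H]1[N:9]([CH3:3])[CH2:4]1`

H3-H4 has to form, and C3-H3 and C4-H4 have to break, all in the one step drawn as `O=C[C@H]1[N:9]([CH3:3])[CH2:4]1>>O=C[C@H]1[N+:9]([CH2-:3])=[CH:4]1.[H][H]`. The bonds that change in this step: a hydrogen-hydrogen bond forms, two carbon-hydrogen bonds break and a carbon-nitrogen single bond becomes a double bond; the members of its class, steps that start from one molecule, drawn from two public data sets and recomputed here, share this pattern. Of a structure only the changing bonds, and which of them have an atom in common, decide on membership; 7 non-hydrogen atoms is the largest member's size.

The reactant `[CH3:3][N:9]1[CH2:4][C@H]1C=O` is a single molecule, an aziridine: a three-membered ring of N9, C4 and a third atom, a ring carbon that carries an aldehyde group and one hydrogen and is drawn with a defined configuration. N9 is the ring nitrogen. It bears no hydrogen, and its substituent outside the ring is a methyl group, whose carbon is C3 and whose three hydrogens include H3. C4 is the ring methylene carbon, bonded to N9 and to the aldehyde-bearing carbon, and H4 is one of its two hydrogens. The two hydrogens in play sit on different carbons, and both of these carbons are bonded to N9: C3 outside the ring, C4 inside it. C3-H3 breaks, C4-H4 breaks and H3-H4 forms, and this new bond makes dihydrogen, `[H][H]`, the second product. The other product, `[CH2-:3][N+:9]1=[CH:4][C@H]1C=O`, is drawn with a new double bond in the ring between N9 and C4 and a formal plus charge on N9. C3 is now a methylene end with two hydrogens and a formal minus charge, and C4 bears one hydrogen.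

Both barriers count from the minimum at the reactant end of the path, at B3LYP-D3(BJ)/def2-SVP, with geometries and harmonic frequencies of that level, as an ideal gas at 298.15 K and 1 atm; in this class one molecule passes through the saddle point. To the electronic barrier are added the changes in zero-point energy and thermal enthalpy and the entropy term, which is minus the temperature times the change in entropy. For this step the calculation gives 82.0 kcal/mol in electronic energy and 76.2 kcal/mol in free energy: its correction is -5.8 kcal/mol. 40 of this class's steps give a median correction of -5.8 kcal/mol; their middle four fifths span -6.7 kcal/mol to -4.6 kcal/mol; the step told here lies inside that range. An estimate for a further step of the class: its electronic barrier with 5.8 kcal/mol taken off, give or take 1.2 kcal/mol; at least four counted steps in five bear that out. Here: 76.2 kcal/mol with the median correction, 76.2 kcal/mol by the calculation: 0.0 kcal/mol apart, inside the margin. This step's electronic barrier is better taken from ωB97M-V/def2-TZVP, which on the same geometries gives 90.0 kcal/mol.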